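The question is how high the barrier of the step `FC(F)(F)[C:6]([CH2:2][CH2:9][C:1](c1ccccc1)=[CH2:3])=[CH2:5]>>FC(F)(F)[C:6](=[CH2:2])[CH2:5][CH2:3][C:1](c1ccccc1)=[CH2:9]` is, how long its two changing bonds are at the transition state, and where that transition state lies along the path.

The forecaster could see the structures, the bonds that change, the level, the medium and the question, and it could see no number of the calculation. The step drawn here, read from left to right, is a Cope rearrangement. In the reactant C1 carries the phenyl group and a double bond to the methylene end C3, while C6 carries the trifluoromethyl group and a double bond to the methylene end C5. The two alkene units are linked through C9 and C2, two methylene groups joined by a single bond. C3-C5 forms and C9-C2 breaks. C1-C9 and C2-C6 each rise to a double bond, while C3-C1 and C6-C5 each drop to a single bond. The reacting atoms C1, C3, C5, C6, C2 and C9 form a ring of six atoms at the transition state, and its shape is a boat.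

The forecaster pictured the two allyl fragments as eclipsed in the boat. It reasoned that this arrangement would put the boat well above the chair. The forecaster judged the bare hexadiene to be the reference point for the barrier. It reasoned that the phenyl group on C1 and the trifluoromethyl group on C6 would sit on the radical-like centres of a diyl-like structure. It thought that the phenyl group would delocalise spin or partial charge. The trifluoromethyl group was thought to be a weaker stabiliser that would tolerate such character. The forecaster concluded that the barrier should lie somewhat under that of the parent. A tighter transition state should come with this, with both partial bonds shortened. The forecaster reasoned that reactant and product were the same molecule. It concluded that thermodynamics could push the transition state neither early nor late. Both partial bonds should then be nearly equal in length, and the transition state should be central.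

The calculation locates a saddle point with a single imaginary frequency of 513i cm-1. In that mode, C3-C5 makes up 51% of the stretching of the two forming and breaking bonds in the imaginary mode, and C9-C2 makes up 49% of the stretching of the two forming and breaking bonds in the imaginary mode. Along the path the bonds change in one stage.

Now the height of the climb: what follows is electronic energy at PBE0-D3(BJ)/def2-SVP on geometries from B3LYP-D3(BJ)/def2-SVP in the gas phase wherever nothing else is named, with each barrier counted from the minimum at the reactant end of the path. This path carries a barrier of 39.7 kcal/mol in electronic energy above the minimum at the reactant end of the path at PBE0-D3(BJ)/def2-SVP//B3LYP-D3(BJ)/def2-SVP in the gas phase. The blind forecast of 36.0 kcal/mol for the barrier in electronic energy above the minimum at the reactant end of the path at PBE0-D3(BJ)/def2-SVP//B3LYP-D3(BJ)/def2-SVP in the gas phase lies 3.7 kcal/mol under the calculated value.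

On the forming side the optimised structure has a C3-C5 distance of 1.54 Å at the product end of the path and a C3-C5 distance of 2.12 Å at the transition state. The forecast of 2.03 Å for C3-C5 is 0.09 Å shorter than the calculated value and counts as a hit. On the breaking side the path starts from a C9-C2 distance of 1.55 Å at the reactant end of the path and reaches a C9-C2 distance of 2.13 Å at the transition state. The forecast of 2.04 Å for C9-C2 is 0.09 Å shorter than the calculated value and counts as a hit. C3-C5 at the transition state, 2.12 Å, and C9-C2, 2.13 Å, are about the same.

On how far each bond has come, by bond order is meant the Wiberg bond order in the IAO basis, by charge the IAO charge, at B3LYP-D3(BJ)/def2-SVP. The two bonds that form and break show a bond order of 0.47 for C3-C5 at the transition state and a bond order of 0.46 for C9-C2. The ring also holds a bond order of 1.40 for C1-C9 and a bond order of 1.42 for C2-C6. Its remaining two bonds carry a bond order of 1.39 for C3-C1 and a bond order of 1.40 for C6-C5. C3-C5 has covered 47% of the way to its product bond order, while C9-C2 has covered 54% of the way to its product bond order. On average the two forming and breaking bonds stand at 50% of their change in bond order. The blind forecast that the transition state would be central holds: the saddle point is central.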